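How far apart do the two computed barriers of this step lie, and what do I allow for on a next step of its class?

Start with what sits at the reacting atoms in `[H]/N=[CH:6]/[C@@H:1](C)[O:3][C:9](=O)O>>C[CH:1]=[O:3].[H]/N=[CH:6]/[C:9](=O)O`. C1 carries a methyl group and a hydrogen and is a stereocentre; C6 is the imine carbon, with its hydrogen and a double bond to nitrogen; C9 is the carbonyl carbon of a monoester of carbonic acid, with a hydroxyl group beside its doubly bonded oxygen; and O3 links C1 to C9. In this step, as in every member of its class, a carbon-carbon bond forms, a carbon-carbon bond breaks, a carbon-oxygen bond breaks and a carbon-oxygen single bond becomes a double bond; the members are steps that start from one molecule, all from two public data sets and recomputed here. The class takes in which changing bonds share an atom and leaves out all else in a structure; in size the members go up to 10 non-hydrogen atoms.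

The reactant is a single open chain: C6 is bonded to C1, C1 to O3 and O3 to C9. C6 and C9 stand at the two ends of that stretch. C9-C6 forms between those ends, C1-C6 breaks and C9-O3 breaks. At the saddle point the reacting atoms form a ring of four atoms. C1-O3 rises to a double bond. One product is acetaldehyde, `C[CH:1]=[O:3]`, where C1 is a carbonyl carbon and no longer a stereocentre. The other is `[H]/N=[CH:6]/[C:9](=O)O`, where the imine carbon C6 now bears C9 and with it a carboxylic acid group.

On geometries from B3LYP-D3(BJ)/def2-SVP throughout: electronic energies in the gas phase, with barriers from the minimum at the reactant end of the path. From B3LYP-D3(BJ)/def2-SVP to ωB97M-V/def2-TZVP this step's barrier goes from 95.5 kcal/mol to 98.6 kcal/mol: by +3.1 kcal/mol. Among the 107 steps of its class computed alike the median move is +3.0 kcal/mol; between +0.7 kcal/mol and +5.0 kcal/mol lie eight of ten: this step lies inside that span. With the median of the class added, the barrier at B3LYP-D3(BJ)/def2-SVP met the one at ωB97M-V/def2-TZVP within 2.3 kcal/mol in eight of ten or more of the counted steps; the same sum and allowance serve for a next step computed alike. With nothing added this step's barrier at B3LYP-D3(BJ)/def2-SVP lies 3.1 kcal/mol from the one at ωB97M-V/def2-TZVP; the class's median brings it to 98.5 kcal/mol, which is 0.1 kcal/mol off: within the allowance. The 107 steps counted include this step.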